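Start with me at the reactant end of the path, before any bond has started to change, and write the whole step on the board: `CC(=O)/[CH:5]=[N+:9](\C)[CH2-:2].CC(=O)[C:3]#[CH:1]>>CC(=O)[C@@H:5]1[N:9](C)[CH2:2][C:3](C(C)=O)=[CH:1]1`. The step drawn here, read from left to right, is a 1,3-dipolar cycloaddition of an azomethine ylide to an alkyne.

Now read the left side with me. What do you see on the azomethine ylide `[CH2-:2]/[N+:9](C)=[CH:5]/C(C)=O`? C5 carries an acetyl group and a hydrogen, and it is doubly bonded to N9. N9 bears a methyl group and the formal positive charge, and it is also joined to C2, a methylene end with the formal negative charge. You have a chain of three atoms, C5, N9 and C2, with a charge on two of them. And the alkyne `[CH:1]#[C:3]C(C)=O`? C1 carries a hydrogen, C3 carries the second acetyl group, and the two share a triple bond.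

Which bonds must form? Compare the two sides and you find two: C5-C1 and C2-C3. Each end of the chain goes to one end of the triple bond. Now look at the right side, the product `CC(=O)[C:3]1=[CH:1][C@H:5](C(C)=O)[N:9](C)[CH2:2]1`. Count the atoms of the ring there and you reach five. In that structure N9 keeps its methyl group, C5 keeps its acetyl group, C3 keeps the other one, C5 and N9 now share a single bond, and C1 and C3 share a double bond. The formal charges are gone.

Two conventions for you to note. What follows is electronic energy at B3LYP-D3(BJ)/def2-SVP in the gas phase wherever nothing else is named, with each barrier counted from the complex of the two partners. Also, by bond order is meant the Wiberg bond order in the IAO basis. The path runs in one stage.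

Where does the transition state lie? The transition state comes at 26% of the stretch of the path in which the bonds change. Now put your eye on C5-C1 and C2-C3: once 26% of the stretch of the path in which the bonds change lies behind, the electronic energy at B3LYP-D3(BJ)/def2-SVP in the gas phase has come to 2.9 kcal/mol above the complex of the two partners; C5-C1 measures 2.29 Å (bond order 0.29), C2-C3 measures 2.48 Å (0.18).

How high is the barrier? The calculation puts it at a 2.9 kcal/mol barrier at B3LYP-D3(BJ)/def2-SVP in the gas phase, in electronic energy, above the complex of the two partners. Right beside it stands a 3.8 kcal/mol barrier at ωB97M-V/def2-TZVP//B3LYP-D3(BJ)/def2-SVP in the gas phase, in electronic energy, above the complex of the two partners.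

How far have the two forming bonds come at the transition state? The two forming bonds have made 20% of their change in bond order at the transition state, on average: by that measure (under 40% early, over 60% late) it is early; where it lies on the way, in per cent of the stretch, is another measure.

Walk on along the path now, toward the right side of the reaction. Watch C5-C1 and C2-C3 again: once 96% of the stretch of the path in which the bonds change lies behind, the electronic energy at B3LYP-D3(BJ)/def2-SVP in the gas phase has come to 43.0 kcal/mol below the complex of the two partners; C5-C1 measures 1.58 Å (bond order 0.94), C2-C3 measures 1.57 Å (0.93). From the point at 96% of that stretch the energy has 19.1 kcal/mol yet to fall to the minimum at the product end of the path. The calculation arrives at a -62.1 kcal/mol reaction energy at B3LYP-D3(BJ)/def2-SVP in the gas phase, in electronic energy, between the minima at the two ends of the path.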